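`CC[CH:8]=[O+:7][BH-:3](C)C`

On the boron B3 sit two methyl groups and the hydrogen H3, and on the carbon C8 an ethyl group and one hydrogen, in the step drawn as `CC[CH:8]=[O+:7][BH-:3](C)C>>CC[CH2:8][O:7][B:3](C)C`. As drawn, from left to right, this step is a hydride shift from boron to carbon in the Lewis adduct of a borane and a carbonyl compound. The reactant `CC[CH:8]=[O+:7][BH-:3](C)C` carries a formal positive charge on O7 and a formal negative charge on B3, the two atoms being directly bonded, and O7 is doubly bonded to C8. The product `CC[CH2:8][O:7][B:3](C)C` is neutral as drawn, with no formal charge on any atom. Boron has four neighbours in the reactant and three in the product: the two methyl groups and O7. The bond B3-H3 breaks, H3-C8 forms, and C8-O7 drops to a single bond. C8 then bears two hydrogens and, with its ethyl group, makes up a propyl chain on O7. Nothing was optimised in a solvent model: the gas-phase geometries are kept, and the energy in such a model is computed on them as they are; every barrier here is an electronic energy at B3LYP-D3(BJ)/def2-SVP; every barrier is taken from the reactant at its lowest located minimum. This step's barrier stands at 12.8 kcal/mol in the gas phase and at 16.0 kcal/mol in a conductor-like polarizable continuum model of acetonitrile; the shift with the change of medium is +3.2 kcal/mol. Taking the 257 counted steps of the class together, this change of medium moves the barrier by +2.8 kcal/mol in the median; +2.0 kcal/mol to +3.4 kcal/mol covers eight of ten steps; this step is one of the counted; it lies within that span. With a further step of the class in view, the class's rule gives that step's barrier in the conductor-like model of acetonitrile as the one in the gas phase plus 2.8 kcal/mol, plus or minus 0.8 kcal/mol (so far does the span reach from its median); such a margin leaves the continuum model's own error aside. This step's barrier by the rule is 12.8 kcal/mol plus 2.8 kcal/mol, which is 15.6 kcal/mol; in the conductor-like model of acetonitrile the calculation finds 16.0 kcal/mol, and that leaves 0.4 kcal/mol, inside the margin; the barrier in the gas phase, left as it is, lies 3.2 kcal/mol from the value computed in the conductor-like model of acetonitrile.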